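Two bonds have to be made in `CC[N+:2](=[CH2:6])[O-:3].C/[CH:7]=[N:1]/C>>CC[N:2]1[CH2:6][N:1](C)[C@H:7](C)[O:3]1`: C6-N1 and O3-C7. C6-N2 drops to a single bond, and N1-C7 drops to a single bond in the same step.

As drawn, from left to right, this step is a 1,3-dipolar cycloaddition of a nitrone to an imine.

The nitrone `CC[N+:2](=[CH2:6])[O-:3]` carries its formal charges on two neighbouring atoms: N2 is the positive centre and O3, bonded to it, is the negative one. Besides O3, N2 bears an ethyl group and is double-bonded to C6, a methylene end with two hydrogens. N2-O3 is drawn as a single bond on both sides of the arrow. The imine `C/[CH:7]=[N:1]/C` is neutral. Its C7 bears one methyl group and one hydrogen, its N1 bears one methyl group, and the double bond between these two atoms is drawn as the E isomer, with the two methyl groups on opposite sides. The two molecules meet end to end: the carbon end of the nitrone, C6, pairs with the imine nitrogen, N1, and the oxygen end, O3, pairs with the imine carbon, C7. At the saddle point the reacting atoms form a ring of five atoms, in the exo arrangement.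

The product `CC[N:2]1[CH2:6][N:1](C)[C@H:7](C)[O:3]1` is a neutral saturated ring of five atoms, made up of O3, N2, C6, N1 and C7, in which the formal charges are gone. Its new bonds leave C6 as a methylene between two nitrogens, N1 with three single bonds to carbon, and C7 as a stereocentre bearing oxygen, nitrogen, methyl and hydrogen, drawn with one configuration; the ethyl group stays on N2.

Electronic energies in the gas phase, barriers from the separated molecules; both levels on geometries from B3LYP-D3(BJ)/def2-SVP. 13.5 kcal/mol at B3LYP/def2-SVP, 6.2 kcal/mol at B3LYP-D3(BJ)/def2-SVP: this step's barrier moves by -7.3 kcal/mol between the two. In its class, 47 steps computed alike, the same change comes to -8.0 kcal/mol in the median and to between -8.9 kcal/mol and -6.7 kcal/mol in eight of ten: this step lies inside that span. A next step of this class computed alike: its barrier at B3LYP/def2-SVP plus the class's median, give or take 1.3 kcal/mol, is what to expect at B3LYP-D3(BJ)/def2-SVP: it held in eight of ten or more of these steps. For this step the sum is 5.5 kcal/mol and the barrier at B3LYP-D3(BJ)/def2-SVP 6.2 kcal/mol: 0.7 kcal/mol apart, within the allowance; without the median added the miss is 7.3 kcal/mol; this step is one of the 47 steps counted.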